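`O=[C:9]1[CH:2]=[C:4](C(F)(F)F)[C@H:3]1Oc1ccccc1`

What is the barrier of the step below, from which starting point is it counted, and what does the level of theory do to it?

The reactant is a four-membered carbon ring. C9 carries the carbonyl oxygen, C2 a hydrogen and C4 the trifluoromethyl group. C3 carries the phenoxy group and a hydrogen, and it is bonded to both C9 and C4. The reaction as drawn is `O=[C:9]1[CH:2]=[C:4](C(F)(F)F)[C@H:3]1Oc1ccccc1>>O=[C:9]=[CH:2]/[C:4](C(F)(F)F)=[CH:3]\Oc1ccccc1`. As drawn, from left to right, this step is an electrocyclic ring opening of a cyclobutenone to a vinylketene. C9-C3 breaks. C9-C2 rises to a double bond, C4-C3 rises to a double bond, and C2-C4 drops to a single bond.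

The forecaster reasoned that the phenoxy group on C3 should act as a strong pi donor. It mistakenly expected this group to rotate outward, away from the breaking bond, though the drawn product, with the phenoxy group cis to C2, comes from inward rotation. The forecaster argued that the supposed outward path would lower the barrier noticeably against an unsubstituted cyclobutenone. The trifluoromethyl group on C4 should have a small effect, the forecaster judged. For the overall energy, the forecaster reasoned that opening the four-membered ring would roughly pay for two costs: trading a sigma bond for a pi bond, and forming a ketene. It expected conjugation of the phenoxy group with the open chain to help somewhat. The forecaster concluded that the open form would lie above the ring.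

Unless something else is named, an energy here is an electronic energy at ωB97M-V/def2-TZVP on geometries from B3LYP-D3(BJ)/def2-SVP in the gas phase, and a barrier is counted from the reactant at its lowest located minimum. The calculation gives a 35.3 kcal/mol barrier in electronic energy above the reactant at its lowest located minimum at ωB97M-V/def2-TZVP//B3LYP-D3(BJ)/def2-SVP in the gas phase. The blind forecast of 24.0 kcal/mol for the barrier in electronic energy above the reactant at its lowest located minimum at ωB97M-V/def2-TZVP//B3LYP-D3(BJ)/def2-SVP in the gas phase came out 11.3 kcal/mol too low.

A second starting point comes next. The path has a 35.3 kcal/mol barrier in electronic energy above the minimum at the reactant end of the path at ωB97M-V/def2-TZVP//B3LYP-D3(BJ)/def2-SVP in the gas phase.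

Turning to the level of theory, keeping the structures of the saddle point and of the minima on both sides as B3LYP-D3(BJ)/def2-SVP gave them, the barrier in electronic energy above the reactant at its lowest located minimum in the gas phase is 32.0 kcal/mol at B3LYP-D3(BJ)/def2-SVP, 32.2 kcal/mol at B3LYP/6-31G(d), 32.2 kcal/mol at B3LYP-D3(BJ)/6-31G(d) and 35.3 kcal/mol at ωB97M-V/def2-TZVP. Against the geometry's own level, in electronic energy in the gas phase, the change from B3LYP-D3(BJ)/def2-SVP to B3LYP/6-31G(d)//B3LYP-D3(BJ)/def2-SVP moves the barrier, counted from the reactant at its lowest located minimum, by 0.2 kcal/mol, which counts as about the same. Likewise, in electronic energy in the gas phase, the change from B3LYP-D3(BJ)/def2-SVP to B3LYP-D3(BJ)/6-31G(d)//B3LYP-D3(BJ)/def2-SVP moves the barrier, counted from the reactant at its lowest located minimum, by 0.2 kcal/mol, which counts as about the same.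

The last question is where the step leads. The step has a reaction energy in electronic energy between the minima at the two ends of the path at ωB97M-V/def2-TZVP//B3LYP-D3(BJ)/def2-SVP in the gas phase that comes to -10.1 kcal/mol. The opening shows a reaction energy in electronic energy between the minima at the two ends of the path at B3LYP-D3(BJ)/def2-SVP in the gas phase that comes to -13.2 kcal/mol. The calculation reports a reaction energy in electronic energy between the separate, relaxed molecules of the two sides at ωB97M-V/def2-TZVP//B3LYP-D3(BJ)/def2-SVP in the gas phase that comes to -9.9 kcal/mol. The blind forecast of 3.0 kcal/mol for the reaction energy in electronic energy between the separate, relaxed molecules of the two sides at ωB97M-V/def2-TZVP//B3LYP-D3(BJ)/def2-SVP in the gas phase came out 12.9 kcal/mol too high.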